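The bonds at stake are read from the drawn step `CC(C)(C)[S-:6].C1CC[CH:4]([Br:8])C1>>CC(C)(C)[S:6][CH:4]1CCCC1.[Br-:8]`: S6-C4 forms and C4-Br8 breaks. The step drawn here, read from left to right, is a bimolecular nucleophilic substitution of an alkyl halide by an anion. On the left, S6 carries the formal negative charge and is bonded to a carbon that bears three methyl groups. C4 carries one hydrogen, the bromine Br8 and two neighbours within the ring. The ring of the bromide has five carbon atoms, and the ring on the right has five as well. On the right, S6 is formally neutral and links the carbon of the tert-butyl group to C4, and Br8 stands alone as the anion. The formal negative charge has thus passed from sulfur to bromine.

This case concerns one saddle point between those two ends, and the open matter is what its height is. From where is the climb to be counted: from the two molecules apart, or from the complex that they form? And how far does the figure move when the same structures are taken to another level of theory?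

Any height needs a stated convention: what follows is electronic energy at ωB97M-V/def2-TZVP on geometries from B3LYP-D3(BJ)/ma-def2-SVP (with p functions on hydrogen) in a conductor-like polarizable continuum model of acetonitrile wherever nothing else is named, with each barrier counted from the separated molecules; the geometries were optimised in that medium too. The calculation places the saddle point at a barrier of 11.5 kcal/mol in electronic energy above the separated molecules at ωB97M-V/def2-TZVP//B3LYP-D3(BJ)/ma-def2-SVP (with p functions on hydrogen) in a conductor-like polarizable continuum model of acetonitrile.

Now let the two partners meet in the minimum at the reactant end of the path. That minimum is a second starting point, and from it the same saddle point carries a barrier of 15.5 kcal/mol in electronic energy above the complex of the two partners at ωB97M-V/def2-TZVP//B3LYP-D3(BJ)/ma-def2-SVP (with p functions on hydrogen) in a conductor-like polarizable continuum model of acetonitrile. How far apart do the two zeros lie where the geometries were optimised? Counted from the complex of the two partners the barrier in electronic energy at B3LYP-D3(BJ)/ma-def2-SVP (with p functions on hydrogen) in a conductor-like polarizable continuum model of acetonitrile is 3.4 kcal/mol higher than counted from the separated molecules. Keep basis-set superposition in mind: with a double-zeta basis, partners that sit close use each other's basis functions, so the complex and the saddle point both come out a few kcal/mol too low relative to the separated molecules.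

The next question leaves the structures as they stand and evaluates their energies anew. On the geometries optimised at B3LYP-D3(BJ)/ma-def2-SVP (with p functions on hydrogen), the saddle point's and those of the minima on both sides, the barrier in electronic energy above the separated molecules in a conductor-like polarizable continuum model of acetonitrile comes to 7.2 kcal/mol at B3LYP-D3(BJ)/ma-def2-SVP (with p functions on hydrogen), 6.5 kcal/mol at B3LYP-D3(BJ)/def2-TZVP, 11.8 kcal/mol at M06-2X/def2-TZVP, 12.4 kcal/mol at ωB97X-D/def2-TZVP and 11.5 kcal/mol at ωB97M-V/def2-TZVP.

Where does the step lead, once the sulfur is bonded to the ring and the bromide has left? The path has a reaction energy of -35.8 kcal/mol in electronic energy between the minima at the two ends of the path at B3LYP-D3(BJ)/ma-def2-SVP (with p functions on hydrogen) in a conductor-like polarizable continuum model of acetonitrile. The step has a reaction energy of -37.4 kcal/mol in electronic energy between the minima at the two ends of the path at ωB97M-V/def2-TZVP//B3LYP-D3(BJ)/ma-def2-SVP (with p functions on hydrogen) in a conductor-like polarizable continuum model of acetonitrile.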